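Notes to self on the shift in `C=[C:4]=[C:6](/[C:9](N)=C\C)[NH2:3]>>C=[C:4]([C-:6]=[NH2+:3])/[C:9](N)=C\C`. Start with what sits where in the reactant `C=[C:4]=[C:6](/[C:9](N)=C\C)[NH2:3]`. C6 is the substituted end of an allene. It carries the amino nitrogen N3 and the carbon C9. C4 is the middle carbon of the allene, with a plain methylene end on its other side. C9 belongs to a side arm: it has an amino group of its own and a double bond to a carbon that bears a methyl group.

In the product `C=[C:4]([C-:6]=[NH2+:3])/[C:9](N)=C\C` the arm has moved over by one carbon. C9-C4 forms and C9-C6 breaks. C4 keeps its methylene end. C6 is left with just two neighbours, C4 and N3, and is drawn with a negative charge next to a positively charged N3; the C6-N3 bond rises to a double bond and the C6-C4 bond drops to a single bond. The three atoms C9, C6 and C4 make up the small ring of the transition state.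

What would one guess from the drawings alone? The forecaster reasoned that giving up a cumulated double bond for a two-coordinate carbon should cost energy. It reasoned that the transition state should therefore look like the product and come late. The forecaster pictured C9 bridging C6 and C4 with partial bonds to both, so it expected one crossing with no intermediate. The forecaster argued that C9-C6 would have to stretch before C9 could reach C4, so the breaking was expected to run ahead of the forming. For the barrier it expected that the closed-shell allene would make it costly, and that the help from N3 at C6 would only partly offset this.

Conventions, so I do not mix things up later: the level is B3LYP-D3(BJ)/def2-SVP in the gas phase and the energies are given in electronic energy, unless something else is named; a barrier is counted from the minimum at the reactant end of the path; the bond orders are of Wiberg's kind, in the IAO basis.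

Now walk the path from the reactant end. The thing to look at near the start of the bond-changing stretch is where C9 stands relative to its two partners: at 2% of the stretch of the path in which the bonds change the electronic energy at B3LYP-D3(BJ)/def2-SVP in the gas phase is 22.7 kcal/mol above the minimum at the reactant end of the path, with C9-C4 at 2.14 Å (bond order 0.07), C9-C6 at 1.51 Å (0.94).

Next question: where is the top, and what do the two bonds of C9 look like there? In the calculation at 34% of that stretch the energy is 53.4 kcal/mol, with C9-C4 at 1.70 Å (bond order 0.59), C9-C6 at 1.71 Å (0.61). On the position: the blind forecast that the transition state would be late does not hold: judged by how far the bond changes have come, the transition state is central. The climb itself comes out of the calculation as a 53.4 kcal/mol barrier in electronic energy above the minimum at the reactant end of the path at B3LYP-D3(BJ)/def2-SVP in the gas phase. A single point on the same geometry gives a 54.5 kcal/mol barrier in electronic energy above the minimum at the reactant end of the path at ωB97M-V/def2-TZVP//B3LYP-D3(BJ)/def2-SVP in the gas phase. On the height: the blind forecast of 38.0 kcal/mol for the barrier in electronic energy above the minimum at the reactant end of the path at B3LYP-D3(BJ)/def2-SVP in the gas phase came out 15.4 kcal/mol too low.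

How do the two bonds of C9 share the work? At the top, C9-C4 is further along than C9-C6 at the transition state. On the sequence along the path: the blind forecast that C9-C6 would change before C9-C4 along the path has the numbers leaning against it: they put C9-C4 ahead at the transition state, though not by enough on every measure for a firm call.

Then look on the product side of the top, again at the two distances from C9: at 76% of the stretch of the path in which the bonds change the electronic energy at B3LYP-D3(BJ)/def2-SVP in the gas phase is 27.9 kcal/mol above the minimum at the reactant end of the path, with C9-C4 at 1.50 Å (bond order 0.94), C9-C6 at 2.30 Å (0.06).

Last item, the shape of the profile: the blind forecast that the path would run in one stage holds: the path has a single stage.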